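The phenyl member: `C[C:7]1=[C:5](c2ccccc2)[C@@H:4]2[O:9][C:3](=O)[C@@:1]1(F)[CH:11]=[CH:10]2>>O=[C:3]=[O:9].C[c:7]1[c:1](F)[cH:11][cH:10][cH:4][c:5]1-c1ccccc1`. The methoxy member: `CO[C:5]1=[C:7](C)[C@@:1]2(F)[C:3](=O)[O:9][C@@H:4]1[CH:10]=[CH:11]2>>O=[C:3]=[O:9].CO[c:5]1[cH:4][cH:10][cH:11][c:1](F)[c:7]1C`.

The pair shown is made of two reactions of a single class: from left to right as drawn, a retro-Diels-Alder loss of carbon dioxide from the bicyclic adduct of a 2-pyrone and an alkyne each time.

Same in both: the left-hand side is one bicyclic molecule with bridgeheads C1 and C4 and three bridges between them. These are C3 and O9 (the ring ester, with C3 also carrying its carbonyl oxygen), C11 and C10, and C7 and C5. Both right-hand sides hold two molecules: carbon dioxide, made of C3, O9 and the carbonyl oxygen, and a benzene ring built from C1, C11, C10, C4, C5 and C7.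

Two bonds are gone on the right: C1-C3 and C4-O9. No bond appears between atoms that were unbonded on the left. O9-C3 rises to a double bond. C1-C11, C1-C7, C10-C4 and C4-C5, single on the left, gain double-bond character as bonds of the benzene ring. C11-C10 and C7-C5, drawn double on the left, are benzene ring bonds on the right.

The one group that is changed stands on C5: the phenyl member has a phenyl ring there, the methoxy member a methoxy group attached through its oxygen. On the left C5 is bonded to C4, so the group sits next to an atom of the breaking C4-O9 bond. C1, the atom of the other breaking bond, is further off, with C7 between it and C5. On the right the group is still on C5, a benzene ring carbon flanked by C4, now carrying just its hydrogen, and C7.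

Structures are not part of the comparison: reactants and products are the gas-phase ones in both media; neither the kind of energy nor the level changes: each number is an electronic reaction energy at B3LYP-D3(BJ)/def2-SVP; both reaction energies are defined alike: the difference between the separate, relaxed molecules of the two sides, with the left-hand side subtracted; two reaction energies within 1.0 kcal/mol of each other are too close to call; otherwise the more negative one is named as the lower.

The reaction energies in the gas phase are -46.9 kcal/mol (the phenyl member) and -53.8 kcal/mol (the methoxy member): the methoxy member is lower in reaction energy by 6.9 kcal/mol.

For the reaction energy in a conductor-like polarizable continuum model of toluene the calculation returns -45.2 kcal/mol for the phenyl member and -52.0 kcal/mol for the methoxy member; the two differ by 6.8 kcal/mol, with the methoxy member the lower.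

Subtracting the phenyl member's reaction energy from the methoxy member's gives the energy of a formal exchange: the methoxy member's reaction forwards, the phenyl member's backwards.

From the gas phase to the conductor-like model of toluene, +1.7 kcal/mol is the shift of the phenyl member's reaction energy and +1.8 kcal/mol that of the methoxy member's; the difference reads -6.9 kcal/mol in the gas phase and -6.8 kcal/mol in the conductor-like model of toluene and so changes by 0.1 kcal/mol.

For this class the count runs over 326 pairs, which draw on 245 reactions: a pair's difference changes by a median of 0.1 kcal/mol, against 1.6 kcal/mol for a reaction energy alone, both as sizes; in eight pairs out of ten the change is 0.3 kcal/mol or less; for the 247 pairs that can be ranked in the gas phase, the ranking in the conductor-like model of toluene is the same in 239, reversed in none and too close to call in 8; that count includes this pair.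

Looking ahead to the next pair of this class, the difference in the gas phase serves as the estimate in the conductor-like model of toluene, to within 0.3 kcal/mol eight times out of ten; the lower member stays the lower in 239 of 247 pairs that can be ranked; single reaction energies are shifted at least twice as much, 1.6 kcal/mol against 0.1 kcal/mol in the median; what is measured is the change of medium, not the error of the continuum model.

The rule, applied to this pair, misses by 0.1 kcal/mol, within the 0.3 kcal/mol allowed; the ranking is the same both times: the methoxy member lies lower in the gas phase and in the conductor-like model of toluene.

How often such an estimate holds was counted on some computed cases of the class; for further cases it may hold less often.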